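`Cl[C:4]#[N+:8][O-:1].N#CCOC(=O)[CH:2]=[CH2:7]`

Student: If I quote a barrier for this cycloaddition, how much does the number depend on the level that I name with it?

Tutor: Begin with the bonds. Two bonds form: C4-C2 forms between the chlorine-bearing carbon of `Cl[C:4]#[N+:8][O-:1]` and the alkene carbon that carries the ester group in `N#CCOC(=O)[CH:2]=[CH2:7]`. O1-C7 forms between the oxide oxygen and the methylene end of the alkene. The drawn structures show what happens to the bonds in between. C4-N8 is a triple bond on the left and a double bond in the product. C2-C7 drops to a single bond. Nothing is split off, and every atom of the two reactants is found again in `N#CCOC(=O)[C@@H:2]1[C:4](Cl)=[N:8][O:1][CH2:7]1`, which has a ring of five members as drawn, made of C2, C4, N8, O1 and C7. At the saddle point the reacting atoms form a ring of five atoms, and the ester carbonyl group is s-cis to the reacting C2-C7 double bond.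

The saddle point and the minima on both sides of it were optimised at B3LYP-D3(BJ)/def2-SVP in the gas phase. Each of the other levels is a single point on those same structures. That leaves your question in a form that can be answered. What does going from the level of the geometry to each other level do to the barrier? And how high is the barrier at each of them?

A convention comes before any number: energies are given in electronic energy at B3LYP-D3(BJ)/def2-SVP in the gas phase, unless something else is named, and a barrier is counted from the separated molecules.

Now the shifts, one level at a time. Take away the dispersion correction and keep everything else: in electronic energy in the gas phase, the change from B3LYP-D3(BJ)/def2-SVP to B3LYP/def2-SVP//B3LYP-D3(BJ)/def2-SVP raises the barrier, counted from the separated molecules, by 7.3 kcal/mol. Next, keep the corrected method and change the basis set: in electronic energy in the gas phase, the change from B3LYP-D3(BJ)/def2-SVP to B3LYP-D3(BJ)/def2-TZVP//B3LYP-D3(BJ)/def2-SVP raises the barrier, counted from the separated molecules, by 2.8 kcal/mol. The remaining level changes both parts of the name: in electronic energy in the gas phase, the change from B3LYP-D3(BJ)/def2-SVP to ωB97M-V/def2-TZVP//B3LYP-D3(BJ)/def2-SVP raises the barrier, counted from the separated molecules, by 5.0 kcal/mol.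

With the shifts in hand, turn to the barriers themselves, in the same order of levels. For the optimisation level itself the calculation finds a barrier of 1.4 kcal/mol in electronic energy above the separated molecules at B3LYP-D3(BJ)/def2-SVP in the gas phase. The uncorrected single point has a barrier of 8.8 kcal/mol in electronic energy above the separated molecules at B3LYP/def2-SVP//B3LYP-D3(BJ)/def2-SVP in the gas phase. On the same structures, the next single point yields a barrier of 4.2 kcal/mol in electronic energy above the separated molecules at B3LYP-D3(BJ)/def2-TZVP//B3LYP-D3(BJ)/def2-SVP in the gas phase. The remaining single point comes out with a barrier of 6.5 kcal/mol in electronic energy above the separated molecules at ωB97M-V/def2-TZVP//B3LYP-D3(BJ)/def2-SVP in the gas phase.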